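Question: how does the open diene `C/C=C(C)/C(N)=C\N` close to the cyclobutene `CC1=C(N)C(N)C1C`, where on the path does the transition state lie, and how high is the barrier?

Start with what the drawn structures show, using the labels of `C/[CH:5]=[C:4](C)/[C:7](N)=[CH:8]\N>>C[CH:5]1[CH:8](N)[C:7](N)=[C:4]1C`. The four reacting carbons make a chain: C5, C4, C7, C8. C5 is one end and bears a methyl group and a hydrogen. C4 bears a methyl group. C7 bears an amino group. C8 is the other end and bears an amino group and a hydrogen. In the product the two ends are joined, so the four carbons make a ring of four atoms. One new bond, C8-C5, forms. C7-C8 drops to a single bond, and C4-C5 drops to a single bond. C7-C4 rises to a double bond. No bond breaks.

What would one expect from these structures alone? The forecaster reasoned that a single new bond made while the double bonds shift should need only one transition state, and that the path would run in one continuous stage. The forecaster argued that the four-membered ring should lie above the open diene in energy, so that the transition state would already look like the ring. The forecaster thought that the amino groups would hold the open form down in energy, which should make the barrier greater. It reasoned that the amino group on C8 could help the closing end, and it expected a barrier somewhat below that of an unsubstituted diene.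

Now follow the path. Two conventions are needed: energies are given in electronic energy at B3LYP-D3(BJ)/def2-SVP in the gas phase, unless something else is named, and a barrier is counted from the minimum at the reactant end of the path, and the bond orders are of Wiberg's kind, in the IAO basis.

The thing to watch is the gap between the two ends of the chain. The calculation finds that at 64% of the stretch of the path in which the bonds change the electronic energy at B3LYP-D3(BJ)/def2-SVP in the gas phase is 37.9 kcal/mol above the minimum at the reactant end of the path, with C8-C5 at 2.27 Å (bond order 0.48). This point is the top of the path, and the transition state comes at 64% of the stretch of the path in which the bonds change. On the position: the blind forecast that the transition state would be late does not hold: judged by how far the bond changes have come, the transition state is central.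

The climb itself comes out in the calculation as a 37.9 kcal/mol barrier in electronic energy above the minimum at the reactant end of the path at B3LYP-D3(BJ)/def2-SVP in the gas phase. A second calculation on the same geometries gives a 41.3 kcal/mol barrier in electronic energy above the minimum at the reactant end of the path at ωB97M-V/def2-TZVP//B3LYP-D3(BJ)/def2-SVP in the gas phase. On the height: the blind forecast of 38.0 kcal/mol for the barrier in electronic energy above the minimum at the reactant end of the path at B3LYP-D3(BJ)/def2-SVP in the gas phase came out 0.1 kcal/mol too high, which counts as a hit.

Beyond the top, look again at the same pair of carbons, close to the product end of the stretch. The calculation finds that at 97% of the stretch of the path in which the bonds change the electronic energy at B3LYP-D3(BJ)/def2-SVP in the gas phase is 18.6 kcal/mol above the minimum at the reactant end of the path, with C8-C5 at 1.76 Å (bond order 0.87).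

What remains is the course of the bond changes as a whole: the blind forecast that the path would run in one stage holds: along the path the bonds change in one stage.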